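In `C/[N:9]=[CH:4]\N.[H]/N=[CH:8]\[O:3]N>>[H]/N=[CH:8]\[N:9](C)[CH:4](N)[O:3]N`, N9-C8 and C4-O3 have to be made and C8-O3 has to be broken: what does the barrier of a step like this come to, and what can I carry from it to a further step?

Sorted by what happens to the bonds, this step stands with steps that start from two molecules, from a public data set, recomputed at one level, in which likewise a carbon-nitrogen bond forms, a carbon-oxygen bond forms, a carbon-oxygen bond breaks and a carbon-nitrogen double bond becomes a single bond. The sorting looks at the changing bonds and at which of them share an atom, at nothing beyond in the molecules; the members hold up to 10 non-hydrogen atoms.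

Take the two molecules in turn. In `C/[N:9]=[CH:4]\N`, N9 carries a methyl group and is double-bonded to C4, and C4 carries one hydrogen and an amino group. In `[H]/N=[CH:8]\[O:3]N`, C8 carries one hydrogen, is double-bonded to a nitrogen that bears one hydrogen, and is single-bonded to O3; O3 carries an amino group of its own. N9-C8 forms, joining the methyl-bearing nitrogen to the carbon that holds O3. C4-O3 forms, joining the same oxygen to the carbon that holds the amino group. C8-O3 breaks, and C4-N9 drops to a single bond. At the saddle point, N9, C8, O3 and C4 make up a ring of four reacting atoms. In the product `[H]/N=[CH:8]\[N:9](C)[CH:4](N)[O:3]N`, N9 bears three single bonds, to the methyl group, C4 and C8. C4 now bears its hydrogen, its amino group, N9 and O3, and C8 bears its hydrogen, its double-bonded nitrogen and N9.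

B3LYP-D3(BJ)/def2-SVP for energies, geometries and harmonic frequencies alike, ideal gases at 298.15 K and 1 atm each; in this class two molecules meet at the saddle point, and barriers count from the separated molecules. A free energy of activation holds more than the electronic barrier: the changes in zero-point energy and thermal enthalpy, and the entropy change times minus the temperature. +13.3 kcal/mol: that is the correction of this step, whose barrier is 34.5 kcal/mol in electronic energy and 47.8 kcal/mol in free energy. Two molecules become one unit at the saddle point, so free motion turns into vibration: the entropy term alone comes to +13.1 kcal/mol. 65 steps of the class are counted: their median correction is +12.3 kcal/mol, and four of five run from +10.7 kcal/mol to +14.0 kcal/mol; this step's correction lies inside that range. To estimate a further step of this class, add 12.3 kcal/mol to its electronic barrier and expect to be within 1.7 kcal/mol, as for at least four in five counted steps. Tried on this step: 34.5 kcal/mol and 12.3 kcal/mol add up to 46.8 kcal/mol; the calculation gives 47.8 kcal/mol: 1.0 kcal/mol off, inside the margin.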